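Question: for the intramolecular step that turns `[H]/N=N/C(C)(C)CCO` into `CC(C)(CC=O)NN`, what would one forecast from the structures alone for the barrier, for the two forming bonds and for the position of the transition state, and what does the calculation give?

The forecaster thought at once of a double transfer of hydrogen inside one molecule. It reasoned that the alcohol end would be oxidised while the nitrogen-nitrogen double bond would be reduced. The labelled reaction is `[H]/[N:4]=[N:5]/C(C)(C)C[CH2:9][OH:1]>>CC(C)(C[CH:9]=[O:1])[NH:5][NH2:4]`. The drawn structures fix the bookkeeping. O1-H1 breaks and N4-H1 forms, which carries the hydroxyl hydrogen to the terminal nitrogen. C9-H9 breaks and N5-H9 forms, which carries the carbinol hydrogen to the nitrogen that bears the quaternary carbon. The six reacting atoms H1, O1, C9, H9, N5 and N4 make up a ring at the transition state. In the drawn product, C9 and O1 share a double bond and the two nitrogens a single one.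

The forecaster pictured H1 as moving like a proton toward the lone pair of N4. It pictured H9 as moving like a hydride toward N5, and it judged that the two transfers should be electronically matched. The proton-like hydrogen was expected to be the further along of the two, so the new bond at N4 should be the shorter of the two forming bonds. On the energy, the forecaster reasoned that both hydrogens would have to bridge to the two nitrogens at once. It expected this to cost energy because two bonds should be stretched in one and the same event. The forecaster argued that the bonds made would roughly balance the bonds given up. It concluded that the step should be near thermoneutral, so the transition state should sit near the middle of the path.

Now the calculation, geometry before energy. The saddle point shows lengths of 1.43 Å for N5-H9 and 1.17 Å for N4-H1 and 1.28 Å for C9-H9 and 1.34 Å for O1-H1 at the transition state. For reference, the calculation gives C9-H9 at 1.11 Å at the reactant end of the path and O1-H1 at 0.97 Å. The vibration that carries the molecule over the top has a single imaginary frequency of 1373i cm-1. Within that motion, N5-H9 makes up 32% of the stretching of the four forming and breaking bonds in the imaginary mode, and O1-H1 makes up 29% of the stretching of the four forming and breaking bonds in the imaginary mode.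

How far has each bond changed at that point? A convention is needed to say so: the charges are IAO charges and the bond orders are of Wiberg's kind, in the IAO basis, at B3LYP-D3(BJ)/def2-SVP. For the hydroxyl hydrogen, O1-H1 stands at 63% of its change in bond order at the transition state, and N4-H1 stands at 63% of its change in bond order. For the carbinol hydrogen, C9-H9 stands at 43% of its change in bond order, and N5-H9 stands at 40% of its change in bond order. Between the two forming bonds, N4-H1 is further along than N5-H9 at the transition state. Over the whole set, on average the four forming and breaking bonds stand at 52% of their change in bond order at the transition state. The calculation also gives a synchronicity of 0.86 at the transition state, and along the path the bonds change in one stage. The two bonds of the ring that join heavy atoms show a bond order of 1.30 for C9-O1 at the transition state and a bond order of 1.44 for N5-N4. The charges on the migrating hydrogens come out as 0.26 e on H1 and 0.12 e on H9.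

The energies need their own convention: unless something else is named, an energy here is an electronic energy at ωB97M-V/def2-TZVP on geometries from B3LYP-D3(BJ)/def2-SVP in the gas phase, and a barrier is counted from the minimum at the reactant end of the path. Across the methods applied, the same saddle point gives a barrier in electronic energy above the minimum at the reactant end of the path in the gas phase of 37.7 kcal/mol at B3LYP-D3(BJ)/def2-SVP, 46.4 kcal/mol at M06-2X/def2-TZVP and 45.1 kcal/mol at ωB97M-V/def2-TZVP. For the balance between the two ends, the calculation gives a reaction energy of -2.5 kcal/mol in electronic energy between the minima at the two ends of the path at ωB97M-V/def2-TZVP//B3LYP-D3(BJ)/def2-SVP in the gas phase.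

The verdicts can now be taken item by item. On the position of the saddle point: the blind forecast that the transition state would be central holds: the saddle point is central. On the bond to the substituted nitrogen: the blind forecast of 1.40 Å for N5-H9 at the transition state came out 0.03 Å too short, which counts as a hit. On the bond to the terminal nitrogen: the forecast of 1.25 Å for N4-H1 came out 0.08 Å too long, which counts as a hit. On the height of the barrier: the blind forecast of 33.0 kcal/mol for the barrier in electronic energy above the minimum at the reactant end of the path at ωB97M-V/def2-TZVP//B3LYP-D3(BJ)/def2-SVP in the gas phase came out 12.1 kcal/mol too low.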